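Which bonds change when these two molecules combine, and what barrier does the step have in two kinds of calculation? The reacting atoms carry their groups as drawn in `O=c1o[cH:6][cH:9][cH:1][c:4]1C(F)(F)F.c1coc([C:8]#[CH:7])c1>>O=C1O[C@H:6]2[CH:9]=[CH:1][C@:4]1(C(F)(F)F)[C:8](c1ccco1)=[CH:7]2`: C4 bears the trifluoromethyl group and is bonded to the ring's carbonyl carbon, C6 bears one hydrogen and is bonded to the ring oxygen, C8 bears a furan ring, joined through the furan carbon next to its oxygen, and C7 is the terminal alkyne carbon with its one hydrogen.

As drawn, from left to right, this step is a Diels-Alder reaction of a 2-pyrone with an alkyne.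

In `O=c1o[cH:6][cH:9][cH:1][c:4]1C(F)(F)F` the six ring atoms are C4, C1, C9, C6, the ring oxygen and the carbonyl carbon, and the four carbons C4, C1, C9 and C6 form an unbroken chain. C1 and C9 each bear one hydrogen. In `[CH:7]#[C:8]c1ccco1` the reacting unit is the triple bond C8-C7, with C8 at its substituted end. Two bonds form between the molecules: C4-C8 joins the carbon bearing the trifluoromethyl group to the carbon bearing the furan ring, and C6-C7 joins the carbon next to the ring oxygen to the terminal alkyne carbon. Within the chain, C4-C1 and C9-C6 each drop to a single bond, and C1-C9 rises to a double bond. The triple bond C8-C7 becomes a double bond.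

New in `O=C1O[C@H:6]2[CH:9]=[CH:1][C@:4]1(C(F)(F)F)[C:8](c1ccco1)=[CH:7]2` is a six-membered all-carbon ring through C4, C1, C9, C6, C7 and C8, with its double bonds at C1-C9 and C8-C7. The carbonyl carbon and the ring oxygen now form a bridge across this ring, from C4 to C6. C4 now bears the trifluoromethyl group, the carbonyl carbon, C1 and C8; C6 bears the ring oxygen, its hydrogen, C9 and C7.

Both barriers are electronic energies in the gas phase, counted from the separated molecules, on geometries from B3LYP-D3(BJ)/def2-SVP.

12.9 kcal/mol at B3LYP-D3(BJ)/def2-SVP, 17.0 kcal/mol at B3LYP-D3(BJ)/def2-TZVP: this step's barrier moves by +4.1 kcal/mol between the two.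

The 163 steps of its class computed alike show +3.7 kcal/mol in the median for that change, eight of ten between +2.9 kcal/mol and +4.6 kcal/mol: this step lies inside that span.

In eight of ten or more of these steps the class's median, added to the barrier at B3LYP-D3(BJ)/def2-SVP, gave the barrier at B3LYP-D3(BJ)/def2-TZVP to within 0.9 kcal/mol: on a next step of the class computed alike allow for that much.

For this step the sum is 16.6 kcal/mol and the barrier at B3LYP-D3(BJ)/def2-TZVP 17.0 kcal/mol: 0.4 kcal/mol apart, within the allowance; taken as it is, the barrier at B3LYP-D3(BJ)/def2-SVP misses that at B3LYP-D3(BJ)/def2-TZVP by 4.1 kcal/mol; this step is one of the 163 steps counted.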